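Start with the ring of five reacting atoms at the transition state of `[CH2:9]=[S+:2][O-:6].FC(F)(F)[C:4]#[CH:3]>>FC(F)(F)[C:4]1=[CH:3][CH2:9][S:2][O:6]1`: C9, S2, O6, C4 and C3. Where do these atoms come from? Three of them, C9, S2 and O6, make up the chain of `[CH2:9]=[S+:2][O-:6]`, and the other two are the triple-bonded carbons of `[CH:3]#[C:4]C(F)(F)F`. Read that chain from end to end, as you would on the board. C9 is a methylene end, double-bonded to S2. S2 carries a formal positive charge and is singly bonded to O6, which carries a formal negative charge. You therefore have a chain of three atoms with S2 in the middle and C9 and O6 at its two ends. Now take the other partner. C3 bears a hydrogen, C4 bears the trifluoromethyl group, and the two carbons share a triple bond.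

Which end of the chain meets which carbon? Look at the product, `FC(F)(F)[C:4]1=[CH:3][CH2:9][S:2][O:6]1`, and you can read it off. Two bonds form, C9-C3 and O6-C4. The methylene end is joined to the hydrogen-bearing carbon, and the oxygen is joined to the carbon with the trifluoromethyl group. Both of these new bonds belong to the same step, and a ring closes.

What becomes of the bonds already there? C9-S2 drops to a single bond, and C3-C4 drops to a double bond. Where are the formal charges now? You will find none in the product as drawn: S2 and O6 are both neutral there. The trifluoromethyl group stays on C4, which now carries a double bond to C3 and a single bond to O6. C3 keeps its hydrogen, and C9 keeps both of its hydrogens.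

No structure was relaxed in a solvent: each number there rests on single points at the gas-phase geometries and is set against the gas phase; energies are electronic, at B3LYP-D3(BJ)/def2-SVP, the barrier counted from the complex of the two partners; 0.5 kcal/mol or less counts as about the same. The calculation finds for this step a barrier of 14.3 kcal/mol in the gas phase. In the conductor-like model acetonitrile raises the barrier by 0.8 kcal/mol and toluene raises it by 0.5 kcal/mol: the second counts as about the same as in the gas phase. In SMD acetonitrile lowers the barrier by 0.1 kcal/mol and toluene lowers it by 0.3 kcal/mol: both count as about the same as in the gas phase. For acetonitrile SMD leaves the barrier 0.9 kcal/mol below the conductor-like model's, the larger of the two gaps between the models. The charges are IAO charges. The labelled atoms are C9, S2 and O6 of the first partner and C3 and C4 of the second: C9-C3 and O6-C4 form, C9-S2 drops to a single bond, C3-C4 drops to a double bond, and S2-O6 is drawn single on both sides. The labelled atoms bear 0.38 e less charge, whatever its sign, at the transition state than at the reactant end of the path. In every 100 steps computed alike whose labelled atoms bear over 0.10 e less charge, signs aside, at the transition state, acetonitrile in the conductor-like model lowers the barrier in 30, raises it in 35 and leaves it about the same in 35: this step belongs to the 35 with the higher barrier; in SMD acetonitrile leaves this step's barrier about the same. With the geometries unchanged, a better level, ωB97M-V/def2-TZVP, gives this step a gas-phase barrier of 21.8 kcal/mol.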